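`[CH:7]1=[CH:1][CH2:4][N:2]=[N:6][CH2:5]1`

The bonds to ask about are C4-N2 and C5-N6, in `[CH:7]1=[CH:1][CH2:4][N:2]=[N:6][CH2:5]1>>[CH:7]([CH:1]=[CH2:4])=[CH2:5].[N:2]#[N:6]`.

As drawn, from left to right, this step is a retro-Diels-Alder loss of dinitrogen from a 3,6-dihydropyridazine to a diene.

What is the reactant? It is one six-membered ring of four carbons and two nitrogens. Around the ring run C7, C1, C4, N2, N6 and C5, with a double bond between C7 and C1 and another between N2 and N6.

What stands at the reacting atoms? C4 and C5 are methylene carbons, each bonded to one nitrogen and carrying two hydrogens. C1 and C7 carry one hydrogen each, and the nitrogens carry none. No other substituent is drawn.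

What are the products? One is an open chain of four carbons, C4, C1, C7 and C5, with methylene ends at C4 and C5. The other is the diatomic molecule of N2 and N6.

Which bonds change? C4-N2 and C5-N6 break and are gone on the product side. No pair of atoms that stood apart becomes bonded. C4-C1 rises to a double bond, as does C7-C5. C1-C7 drops to a single bond, and N6-N2 rises to a triple bond.

The comparison is of electronic energies in the gas phase; a reaction energy is the difference between the separate, relaxed molecules of the two sides; one set of geometries, optimised at B3LYP-D3(BJ)/def2-SVP, serves both levels.

For this step the calculation gives a reaction energy of -32.3 kcal/mol at B3LYP-D3(BJ)/def2-SVP and of -37.0 kcal/mol at ωB97M-V/def2-TZVP; that is a shift of -4.7 kcal/mol.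

Within the class, over 345 counted steps, the median shift is -5.0 kcal/mol and eight of ten fall between -6.5 kcal/mol and -3.4 kcal/mol; this step is among those counted and lies inside that span.

As to a further step of the class, take 5.0 kcal/mol off the value at B3LYP-D3(BJ)/def2-SVP, and the result estimates its reaction energy at ωB97M-V/def2-TZVP, allowing 1.6 kcal/mol, that span's farthest reach from its median; it is the shift's spread that the margin measures: how near either level comes to the true value is another matter.

On this step: -32.3 kcal/mol less 5.0 kcal/mol gives -37.3 kcal/mol; the calculation at ωB97M-V/def2-TZVP has -37.0 kcal/mol; the difference, 0.3 kcal/mol, is inside the margin.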